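Start with what stands on the reacting atoms. The reaction as drawn is `FC(F)c1ccc([C:3]#[N+:4][S-:6])cc1.N#C[C:1]#[C:7]C#N>>N#C[c:1]1[c:3](-c2ccc(C(F)F)cc2)[n:4][s:6][c:7]1C#N`.

The first partner, `FC(F)c1ccc([C:3]#[N+:4][S-:6])cc1`, is a nitrile sulfide. A benzene ring carries a difluoromethyl group at one position and, at the opposite ring position, the carbon C3. C3 has no hydrogen: it is bonded to that ring carbon and, by a triple bond, to N4, and N4 carries S6 at the end of the chain. The formal charges are drawn as plus on N4 and minus on S6. The reacting part of this partner is that chain of three atoms, with the aryl group on C3 as its only substituent.

The second partner, `N#C[C:1]#[C:7]C#N`, is dicyanoacetylene. C1 and C7 are joined by a triple bond, and each carries one cyano group. The molecule has no hydrogen at all. Its two ends are alike as drawn, so either alkyne carbon can meet either end of the chain and the same product comes out.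

What has to happen can be read from the two sides of the arrow. C3-C1 forms and S6-C7 forms, so a ring closes. It has five atoms, C1, C3, N4, S6 and C7, and the product `N#C[c:7]1[s:6][n:4][c:3](-c2ccc(C(F)F)cc2)[c:1]1C#N` is an isothiazole. In that ring S6 is bonded to N4 and C7, and N4 is bonded to C3. C3 keeps its aryl group with the difluoromethyl group untouched, and C1 and C7 keep their cyano groups, now on neighbouring ring carbons. The formal charges on N4 and S6 are gone from the drawing of the product. No bond is marked as breaking: every atom of both partners ends up in the one product.

How high is the barrier to this ring closure?

No structure was relaxed in a solvent: each number there rests on single points at the gas-phase geometries and is set against the gas phase; energies are electronic, at B3LYP-D3(BJ)/def2-SVP, the barrier counted from the complex of the two partners; 0.5 kcal/mol or less counts as about the same. For this step the calculation gives a barrier of 9.6 kcal/mol in the gas phase. In acetonitrile the conductor-like model lowers the barrier by 0.6 kcal/mol and SMD leaves it unchanged to the tenth of a kcal/mol: the second counts as about the same as in the gas phase. In toluene the conductor-like model lowers the barrier by 0.4 kcal/mol and SMD raises it by 0.4 kcal/mol: both count as about the same as in the gas phase. Acetonitrile and toluene leave the barrier about where the other does, 0.2 kcal/mol apart, both in the conductor-like model. By charge is meant the IAO charge. The labelled atoms are C1 and C7 of the alkyne and C3, N4 and S6 of the nitrile sulfide; C3-C1 and S6-C7 form between them, and C3-N4 and C1-C7 go from triple bonds as drawn to ring bonds of the product. At the transition state the labelled atoms bear 0.28 e more charge, signs aside, than at the reactant end of the path. Take 100 steps computed alike whose labelled atoms bear over 0.10 e more charge, signs aside, at the transition state: acetonitrile in the conductor-like model lowers the barrier in 62 of them, leaves it about the same in 21 and raises it in 17; this step is among the 62 with the lower barrier; in SMD acetonitrile leaves this step's barrier about the same.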